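Same bonds on both sides of the step, for both molecules: each atom keeps its partners and only the shape moves. The first drawing is compound P, `CC[N:4](CC)[CH2:3][C:2](=[O:5])[NH:6][c:1]1n(C)nc(C)[c:7]1C(c1ccccc1F)=[O:8]`, and the second is compound Q, `Nc1nccc(-c2c(-c3ccc[c:15]([C:16](=[O:10])[NH:12][c:14]4c(F)ccc[c:11]4F)c3)nc3ccccn23)n1`. Each shows a turn about the carbon-nitrogen bond of an N-aryl amide. Alike at the axis: a carbonyl carbon holds a nitrogen, and that nitrogen carries one hydrogen and a ring carbon. Different around it: in compound P, C2 carries C3, a chain carbon leading to the diethylamino nitrogen N4, and N6 sits on C1 of a five-membered ring with two adjacent nitrogens. The neighbouring ring carbon C7 bears a ketone carbonyl, holding O8, that leads on to a fluorine-bearing benzene ring. In compound Q, C16 sits on C15 of a benzene ring, and N12 sits on C14 of another benzene ring with fluorine on both carbons beside C14, one of them C11.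

The origin of the energies and coordinates is OrbMol v2, which is a neural network potential. Compound P first. The side of O5 of compound P is held by C1 in the first minimum and by H6 in the second minimum. The zero is the first minimum, in gas-phase electronic energy. The path begins with a climb of 18.0 kcal/mol to the saddle point for compound P. A single starting conformer stands behind each barrier. The second minimum of compound P sits 6.5 kcal/mol above the first, which leaves 11.5 kcal/mol for the reverse step of compound P.

The axis torsions tell the turn. In the first minimum the torsion angle O5-C2-N6-H6 of compound P is about 160°, at the transition state 62°, in the second minimum about 10°. The torsion angle O5-C2-N6-C1 of compound P is about 20° in the first minimum, -86° in the transition structure and about 165° in the second minimum. C2-N6 of compound P reads 1.44 Å at the transition state, against 1.39 Å in the first minimum and 1.39 Å in the second minimum. The total of the bond angles around N6 of compound P goes from 350° in the first minimum to about 355° in the transition state and to 355° in the second minimum. At the transition state H6···O8 of compound P comes to 1.9 Å; it is 2.1 Å in the first minimum and 3.4 Å in the second minimum. A turn about N6-C1 of compound P comes with the motion. The departure from flat about N6-C1 of compound P goes from about 55° in the first minimum to about 15° at the transition state and to about 70° in the second minimum. The group joined through C3-C2 of compound P turns as well. The torsion N4-C3-C2-O5 of compound P moves from about -70° through 7° in the transition structure to about -10°. OrbMol v2 was trained to match ωB97M-V in def2-TZVPD.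

Compound Q next. In the first minimum C14 of compound Q stands on the side of O10, and in the second minimum H12 does. The path tops out at a saddle point 12.5 kcal/mol above the start for compound Q. The second minimum of compound Q sits 1.0 kcal/mol above the first, and that sets a return barrier of compound Q of 11.5 kcal/mol.

Same reading order here. The torsion angle O10-C16-N12-H12 of compound Q is about 160° in the first minimum, 58° at the transition state and about 5° in the second minimum. The torsion angle O10-C16-N12-C14 of compound Q is about 5° in the first minimum, -69° in the transition state and about -165° in the second minimum. At the transition state C14 and H12 of compound Q straddle the carbonyl plane and lean toward O10. In the first minimum C16-N12 of compound Q is 1.38 Å, at the transition state 1.46 Å, in the second minimum 1.38 Å. C16-O10 of compound Q goes from 1.21 Å in the first minimum to 1.20 Å in the transition state and to 1.21 Å in the second minimum. The total of the bond angles around N12 of compound Q goes from 356° in the first minimum to about 335° in the transition state and to 359° in the second minimum. The group joined through N12-C14 of compound Q turns as well. The tilt about N12-C14, counted from flat, of compound Q is about 60° in the first minimum, about 35° in the transition structure and about 55° in the second minimum. A turn about C15-C16 of compound Q comes with the motion.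

Time to set them side by side. Compound Q passes over a barrier 5.5 kcal/mol lower than that of compound P. One note on that gap. These molecules differ in more than the groups beside the axis. The paths get a note too. One saddle point was found for each molecule, and more may exist.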